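A chemist who makes rings like this one starts with what is drawn on the page, so first see what sits on each reacting atom. In the nitrile sulfide `Clc1ccc([C:5]#[N+:3][S-:8])cc1`, C5 carries a para-chlorophenyl ring. C5 is triple-bonded to N3, and N3 in turn carries S8, so the reacting part is a chain of three atoms, with a formal plus charge on N3 and a formal minus charge on S8. In the alkyne `CC(=O)[C:4]#[CH:2]`, C4 carries an acetyl group, C2 carries a hydrogen, and a triple bond joins C4 and C2.

The step joins the two ends of that chain to the two alkyne carbons, C5 to C4 and S8 to C2: `Clc1ccc([C:5]#[N+:3][S-:8])cc1.CC(=O)[C:4]#[CH:2]>>CC(=O)[c:4]1[c:5](-c2ccc(Cl)cc2)[n:3][s:8][cH:2]1`. As drawn, from left to right, this step is a 1,3-dipolar cycloaddition of a nitrile sulfide to an alkyne.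

Two bonds form, C5-C4 and S8-C2. C5-N3 and C4-C2 are triple bonds on the left of the drawing and ring bonds on the right. The product has a five-membered ring of three carbons, one nitrogen and one sulfur. Going round it, the atoms run C5, N3, S8, C2, C4 and back to C5. The acetyl group on C4 and the chlorophenyl ring on C5 sit on neighbouring ring atoms, and the hydrogen stays on C2. The chlorine and the acetyl group come through with none of their own bonds changing.

Now to the calculation. In what comes, energies are given in electronic energy at B3LYP-D3(BJ)/def2-SVP in the gas phase, unless something else is named, and a barrier is counted from the complex of the two partners. Likewise, charges are IAO charges and bond orders are Wiberg bond orders in the IAO basis.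

Walk the path from the reactant end. Where on it does the transition state lie? In the calculation, the transition state lies at 30% of the stretch of the path in which the bonds change. Judged by how far the bond changes have come, the transition state is early. How many stages does the path have? Here, the path has a single stage.

How high is the climb to that transition state? The calculation puts it at a 10.5 kcal/mol barrier in electronic energy above the complex of the two partners at B3LYP-D3(BJ)/def2-SVP in the gas phase. Right beside it stands a 12.3 kcal/mol barrier in electronic energy above the complex of the two partners at ωB97M-V/def2-TZVP//B3LYP-D3(BJ)/def2-SVP in the gas phase.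

Watch the atoms C5 and C4 on one side and S8 and C2 on the other: at 50% of the stretch of the path in which the bonds change the electronic energy at B3LYP-D3(BJ)/def2-SVP in the gas phase is 3.6 kcal/mol above the complex of the two partners, with C5-C4 at 2.16 Å (bond order 0.46), S8-C2 at 2.29 Å (0.61). Stay on the pairs C5-C4 and S8-C2, and in the computed path at 99% of that stretch the energy is -60.3 kcal/mol, with C5-C4 at 1.47 Å (bond order 1.17), S8-C2 at 1.79 Å (1.16).

At 99% of that stretch the path is not yet at its end: the energy there lies 10.8 kcal/mol above the minimum at the product end of the path. For the step as a whole, the calculation finds a -71.1 kcal/mol reaction energy in electronic energy between the minima at the two ends of the path at B3LYP-D3(BJ)/def2-SVP in the gas phase. B3LYP-D3(BJ)/def2-SVP puts this step's reaction energy too high: on the same geometries ωB97M-V/def2-TZVP gives -80.6 kcal/mol.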